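In the reaction `CC(C)(C)[C@@H:5]([C:3](C)=[O:2])[SiH3:7]>>CC(C)(C)/[CH:5]=[C:3](\C)[O:2][SiH3:7]`, the left side has a silyl group, a tert-butyl group and one hydrogen on C5, and next to C5 stands the carbonyl carbon C3, which bears a methyl group. The step drawn here, read from left to right, is a 1,3-shift of a silyl group from carbon to oxygen. The reactant is a methyl ketone whose C5 is a stereocentre and whose silicon atom Si7 bears three hydrogens. The product is a silyl enol ether and an isomer of the reactant: O2 is an ether oxygen between C3 and Si7, and C5, with its tert-butyl group and hydrogen, is an alkene carbon drawn with a defined double-bond geometry. Si7-O2 is the new bond, and Si7-C5 is lost. C5-C3 rises to a double bond, and C3-O2 drops to a single bond. A reaction energy is the difference between the reactant and the product, each at its lowest located minimum; electronic energies in the gas phase are used throughout; only the level of the energy changes: the geometries are those of B3LYP-D3(BJ)/def2-SVP. The reaction energy of this step is -4.4 kcal/mol at B3LYP-D3(BJ)/def2-SVP, -8.0 kcal/mol at B3LYP-D3(BJ)/def2-TZVP; the shift is -3.6 kcal/mol. In this class, with 203 steps counted, the median shift is -2.5 kcal/mol, with eight of ten between -3.3 kcal/mol and -1.8 kcal/mol; among those counted, this step lies under that span. With a further step of this class in hand, its reaction energy at B3LYP-D3(BJ)/def2-SVP less 2.5 kcal/mol stands for the one at B3LYP-D3(BJ)/def2-TZVP, usually to within 0.8 kcal/mol (how far the span above reaches from its median); the margin is on the shift between the two levels alone, not on how accurate either level is. For this step the rule yields -4.4 kcal/mol less 2.5 kcal/mol, that is -6.9 kcal/mol; the value computed at B3LYP-D3(BJ)/def2-TZVP is -8.0 kcal/mol; the difference, 1.1 kcal/mol, is outside the margin.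

How often such an estimate holds was counted on some computed cases of the class; for further cases it may hold less often.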